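The forecaster could see the structures, the bonds that change, the level and the medium; it could see no number of the calculation. The step in front of it is this: `OCC(C)([N:8](Cc1[nH]c2cccc(c2n1)OCC1CCCCC1)CCC[CH2:2][Br:1])C>>C1CCC(COc2c3c(ccc2)[nH]c(n3)C[N+:8]2(C(C)(CO)C)[CH2:2]CCC2)CC1.[Br-:1]`.

As drawn, the step is a displacement of bromide by an amine of the same chain, which closes a ring.

What can be read off the drawing? N8 bears three carbon groups: a chain of four carbons that ends in C2, a tertiary carbon with two methyl groups and a hydroxymethyl arm, and a methylene group joined to the benzimidazole ring. C2 carries Br1. The new bond is N8-C2, and C2-Br1 breaks. The product holds a five-membered ring around a positively charged nitrogen, and bromide stands apart as an anion.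

How high should the barrier be? The forecaster reasoned that a neutral molecule parting into a cation and an anion in the gas phase should pay a penalty for the separating charges. The four-carbon tether should help the closure, with few rotors to freeze. The forecaster thought the groups on N8 should make it a hindered nucleophile and raise the barrier. It argued that the hydroxyl hydrogen or the ring hydrogen on nitrogen should reach the departing bromide, and that the ammonium centre should attract it. The forecaster concluded that this internal help should offset much of the charge penalty.

What should the two changing bonds look like at the transition state? The forecaster reasoned that in the gas phase much bond making should be needed before the bromide can depart. It expected N8-C2 to be fairly short, and it expected C2-Br1 to be stretched beyond its normal length.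

How high is the barrier in the calculation? Both energies and geometries are those of OrbMol v2 (a neural network potential). The measure is gas-phase free energy (298 K and 1 atm, low modes treated after Grimme), from the minimum at the start of the path. For this ring closure the calculation yields a 28.8 kcal/mol barrier. The blind forecast of 23.0 kcal/mol for the barrier lies 5.8 kcal/mol under the calculated value. The path started from a single starting conformer.

What is the balance of the step as a whole? Here the computation yields a reaction energy that comes to -1.6 kcal/mol from start to end of the path, with the products still together as an ion pair.

What do the two bonds look like at the saddle point? Bond orders are Wiberg values, by GFN2-xTB. The optimised structure has N8-C2 with a bond order of 0.32 at the saddle and C2-Br1 with a bond order of 0.55.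

How long is the new bond? The calculation sets an N8-C2 distance of 1.53 Å at the path's end beside N8-C2 measuring 2.07 Å at the saddle. The forecast of 2.08 Å for N8-C2 is 0.01 Å longer than the calculated value.

And the bond that breaks? Its two pictures show C2-Br1 of length 1.95 Å at the reactant end and a C2-Br1 distance of 2.50 Å in the transition structure. The forecast of 2.52 Å for C2-Br1 is 0.02 Å longer than the calculated value. The potential approximates ωB97M-V with def2-TZVPD.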